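On the alkene side of `[CH2:3]=[O+:6][O-:1].C[C:7]1=[CH:4]CCCC1=O>>C[C@@:7]12C(=O)CCC[C@@H:4]1[O:1][O:6][CH2:3]2`, C7 carries a methyl group and is bonded straight to the ketone carbonyl carbon, while C4 carries one hydrogen and a methylene of the ring. On the other partner, `[CH2:3]=[O+:6][O-:1]`, the carbon C3 has two hydrogens and O6 as its neighbours, O6 bears the formal positive charge, and the end oxygen O1 bears the formal negative charge.

As drawn, from left to right, this step is a 1,3-dipolar cycloaddition of a carbonyl oxide to an alkene.

Take the partners in turn. The molecule with the ring is `C[C:7]1=[CH:4]CCCC1=O`, a six-membered carbon ring holding a ketone, with its one carbon-carbon double bond right beside the carbonyl group. The other partner brings a three-atom unit, C3, O6 and O1, and its two ends add across C7 and C4.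

Two bonds form: C3-C7 and O1-C4. Read off the drawing, C3 goes to the carbon with the methyl group, and O1 goes to the carbon with the hydrogen. C3-O6 drops to a single bond, and C7-C4 drops to a single bond. O6 and O1 stay bonded to each other in the product, and the formal charges are gone. The calculation has the two partners meeting in an endo transition state.

The product is `C[C@:7]12[CH2:3][O:6][O:1][C@H:4]1CCCC2=O`. It has a five-membered ring with two neighbouring oxygens, fused onto the six-membered carbon ring, and the ketone stays as it was. Walking round the new ring from C7, you pass C3, O6, O1 and C4, then come back to C7.

For anyone planning with this skeleton, the two fusion carbons are the ones to look at. C7 now has four carbon neighbours: the methyl carbon, the carbonyl carbon, C3 and C4. That makes it a quaternary centre right next to the ketone. C4 keeps its hydrogen and its ring methylene, and now holds O1 as well. C3 remains a methylene, now set between C7 and O6.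

A bond's progress is the share made of its change in Wiberg bond order from end to end of the path; the energies, electronic, in the gas phase, at B3LYP-D3(BJ)/def2-SVP, count from the complex of the two partners. This step's barrier is 1.8 kcal/mol and its reaction energy -51.3 kcal/mol. The saddle point has C3-C7 at 2.44 Å (bond order 0.20) and O1-C4 at 2.33 Å (bond order 0.22). 19%: so far, on the mean, the two forming bonds have come at the saddle point; over 66 steps of the class, computed alike, the median is 21%, and the middle eight tenths run from 17% to 27%: this step lies inside that span. These steps split at their median reaction energy, -52.5 kcal/mol: the more downhill half has its saddle points at a median of 20%, the other half at 25%: in this class the bonds have come less far at the saddle points of the more downhill steps; this step is of the less downhill half. Its class beside two others computed alike, in the order of their median reaction energies; each gives that median and the median of how far the bonds have come at the saddle points: this step's class, 66 steps: -52.5 kcal/mol, 21%; a [2+2] cycloaddition of a ketene with an alkene to a cyclobutanone, 53 steps: -28.4 kcal/mol, 41%; a loss of dihydrogen from a five-membered ring (a 1,4-elimination across the ring), 160 steps: +9.0 kcal/mol, 46%. Eight of ten or more of the steps of this step's class keep within 6 points of its median; allow for as much on a next step of the class; less far the more downhill that next step is.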